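Which bonds form and which change in `FC(F)[C:3]#[N+:1][S-:6].C[C:9](C)=[N:5]C(F)(F)F>>C[C:9]1(C)[C:3](C(F)F)=[N:1][S:6][N:5]1C(F)(F)F`, and what stands at the reacting atoms?

The left side holds two molecules. In `FC(F)[C:3]#[N+:1][S-:6]` a difluoromethyl group sits on C3, the carbon end of the nitrile sulfide; N1 carries the formal positive charge and S6 the formal negative charge. In `C[C:9](C)=[N:5]C(F)(F)F` two methyl groups sit on C9 and a trifluoromethyl group sits on N5, the two ends of the double bond of the imine.

As drawn, from left to right, this step is a 1,3-dipolar cycloaddition of a nitrile sulfide to an imine. This way round is one of two ways in which these two partners could add; calculation alone does not settle which way such partners take in an experiment.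

The right side is one molecule, `C[C:9]1(C)[C:3](C(F)F)=[N:1][S:6][N:5]1C(F)(F)F`, neutral as drawn, with a five-membered ring. Two bonds form: C3-C9 joins the carbon end of the nitrile sulfide to the carbon of the imine, and S6-N5 joins the sulfur end to the nitrogen of the imine. No atom parts from its drawn partner: the triple bond C3-N1 drops to a double bond, and the double bond C9-N5 drops to a single bond. The formal charges on N1 and S6 are gone from the right side.

A reaction energy here is the product side's energy less the reactant side's, taken between the separate, relaxed molecules of the two sides; the class is one in which two molecules become one; the level is B3LYP-D3(BJ)/def2-SVP in the gas phase, for geometries and harmonic frequencies too. The electronic reaction energy of this step, -33.4 kcal/mol, becomes -29.6 kcal/mol with zero-point energy: the correction amounts to +3.8 kcal/mol. The correction is a change in zero-point energy, the energy that every vibration keeps even at absolute zero: where two molecules join, part of their translation and rotation turns into new vibrations, which add to the product side's zero-point energy. Across all classes, over 22,029 computed steps in which two molecules become one (none larger than 28 non-hydrogen atoms), the median of the corrections is +4.5 kcal/mol and four in five fall between +3.4 kcal/mol and +5.6 kcal/mol; a step of an unknown class can go by this: add 4.5 kcal/mol to its electronic reaction energy, give or take 1.1 kcal/mol. That count is mostly of cycloadditions, though, and a whole class of any kind can lie outside its margin. Narrowed to this class (69 counted steps) the median correction is +3.9 kcal/mol and four in five fall between +3.4 kcal/mol and +4.7 kcal/mol; this step lies inside that range. The finer rule puts the reaction energy with zero-point energy of a further step of the class at its electronic reaction energy plus 3.9 kcal/mol, margin 0.8 kcal/mol, that range's farthest reach from its median; neither margin says how accurate a reaction energy is at this level: each measures the spread of the correction. For this step the coarser estimate is -28.9 kcal/mol, the computed value -29.6 kcal/mol: 0.7 kcal/mol away, inside the coarser rule's margin of 1.1 kcal/mol. With the class known, -33.4 kcal/mol plus 3.9 kcal/mol comes to -29.5 kcal/mol, which leaves 0.1 kcal/mol to the computed -29.6 kcal/mol, inside the class's margin of 0.8 kcal/mol; on this step the class's rule is the closer of the two. B3LYP-D3(BJ)/def2-SVP puts this step's electronic reaction energy too high: on the same geometries ωB97M-V/def2-TZVP gives -41.5 kcal/mol.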